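Start with what the drawing shows. In `N[C:1](=[N:6][C:3](=[O:9])[C:5](=O)O)[NH2:4]`, C1 carries two amino groups, one of them N4, and a double bond to N6. N6 is bonded to the carbonyl carbon C3, whose oxygen is O9, and C3 is bonded to C5, the carbon of a carboxylic acid group. In `N[C:1]([N:6]=[C:3]=[O:9])([C:5](=O)O)[NH2:4]`, C5 stands on C1, and N6, C3 and O9 make up an isocyanate group that hangs from C1 through N6.

What has to happen, then? C5-C1 forms and C5-C3 breaks: the acid group moves from C3 to C1. C1-N6 drops to a single bond, and C3-N6 rises to a double bond. At the saddle point four of the six labelled atoms form a ring, and a bond that changes only in its computed order lies outside it.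

Nothing in the drawing says how high this saddle point lies, and a barrier means nothing until its conventions are fixed. Here energies are given in electronic energy at B3LYP-D3(BJ)/def2-SVP in the gas phase, unless something else is named, and a barrier is counted from the minimum at the reactant end of the path. The saddle point and the minima on both sides were optimised at B3LYP-D3(BJ)/def2-SVP; every other level is a single point on those structures.

How high is the climb at the geometry's own level? The optimised path has a 62.9 kcal/mol barrier in electronic energy above the minimum at the reactant end of the path at B3LYP-D3(BJ)/def2-SVP in the gas phase. And where does the path end? The product side brings a reaction energy in electronic energy between the minima at the two ends of the path at B3LYP-D3(BJ)/def2-SVP in the gas phase that comes to 15.7 kcal/mol.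

What number appears when the name of the level is shortened by its dispersion part, with the basis set kept? The single points yield a 64.2 kcal/mol barrier in electronic energy above the minimum at the reactant end of the path at B3LYP/def2-SVP//B3LYP-D3(BJ)/def2-SVP in the gas phase. As for the shift, in electronic energy in the gas phase, the change from B3LYP-D3(BJ)/def2-SVP to B3LYP/def2-SVP//B3LYP-D3(BJ)/def2-SVP raises the barrier, counted from the minimum at the reactant end of the path, by 1.3 kcal/mol. For the two ends the same single points lead to a reaction energy in electronic energy between the minima at the two ends of the path at B3LYP/def2-SVP//B3LYP-D3(BJ)/def2-SVP in the gas phase that comes to 16.6 kcal/mol.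

What does the remaining level say, whose name differs in both parts? On the same structures one finds a 60.9 kcal/mol barrier in electronic energy above the minimum at the reactant end of the path at ωB97M-V/def2-TZVP//B3LYP-D3(BJ)/def2-SVP in the gas phase. The ends of the path are separated by a reaction energy in electronic energy between the minima at the two ends of the path at ωB97M-V/def2-TZVP//B3LYP-D3(BJ)/def2-SVP in the gas phase that comes to 11.4 kcal/mol. Against the geometry's own level, in electronic energy in the gas phase, the change from B3LYP-D3(BJ)/def2-SVP to ωB97M-V/def2-TZVP//B3LYP-D3(BJ)/def2-SVP lowers the barrier, counted from the minimum at the reactant end of the path, by 2.0 kcal/mol.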